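A: Start with the step as drawn: `COC(=O)[C:7]([CH2:5][C@@H:8](OC)[CH:1]=[CH2:4])=[CH2:6]>>COC(=O)[C:7](=[CH2:5])[CH2:6][CH2:4]/[CH:1]=[CH:8]/OC`. The methoxy group sits on C8, the ester group sits on C7, and C5 links those two carbons. C8 also carries C1, which is doubly bonded to the end carbon C4. C7 is doubly bonded to the end carbon C6.

B: Which bonds have to change?

A: C4-C6 forms and C8-C5 breaks. C1-C8 and C5-C7 each rise to a double bond, while C4-C1 and C7-C6 each drop to a single bond.

A: The step drawn here, read from left to right, is a Cope rearrangement.

B: And the shape at the saddle point?

A: In the calculation the reacting atoms form a ring of six atoms, a chair.

B: What would one expect from the structures alone?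

A: The forecaster reasoned that both groups should lower the barrier relative to an unsubstituted hexadiene. It reasoned that the oxygen lone pair should stabilize the character developing at C8. It also reasoned that the ester group on C7 should stabilize the allylic character of the saddle point, but that is probably mistaken: C7 is the middle carbon of its allyl unit, where an ester would stabilize diyl character instead.

B: And the energy of the reaction?

A: The forecaster reasoned that the methoxy group should gain stabilization by moving onto a double bond. It expected the alkene to become more substituted. The forecaster judged that the step should release energy clearly but moderately.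

B: How high is the climb, then?

A: For the energies, unless the sentence names something else, read every energy as electronic energy at ωB97M-V/def2-TZVP on geometries from B3LYP-D3(BJ)/def2-SVP in the gas phase and every barrier as measured from the reactant at its lowest located minimum. The calculation arrives at a 33.4 kcal/mol barrier in electronic energy above the reactant at its lowest located minimum at ωB97M-V/def2-TZVP//B3LYP-D3(BJ)/def2-SVP in the gas phase. The blind forecast of 31.0 kcal/mol for the barrier in electronic energy above the reactant at its lowest located minimum at ωB97M-V/def2-TZVP//B3LYP-D3(BJ)/def2-SVP in the gas phase turned out 2.4 kcal/mol too low.

B: How far does that figure move with the method?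

A: Keeping the structures of the saddle point and of the minima on both sides as B3LYP-D3(BJ)/def2-SVP gave them, the barrier in electronic energy above the reactant at its lowest located minimum in the gas phase is 27.8 kcal/mol at B3LYP-D3(BJ)/def2-SVP, 29.6 kcal/mol at M06-2X/6-31G(d), 31.2 kcal/mol at M06-2X/def2-TZVP, 31.1 kcal/mol at ωB97X-D/def2-SVP and 33.4 kcal/mol at ωB97M-V/def2-TZVP.

B: Measured against the method that supplied the geometries?

A: First, with B3LYP-D3(BJ)/def2-SVP as the reference, M06-2X/6-31G(d)//B3LYP-D3(BJ)/def2-SVP gives a barrier, counted from the reactant at its lowest located minimum, that is 1.8 kcal/mol higher, in electronic energy in the gas phase. Next, with B3LYP-D3(BJ)/def2-SVP as the reference, M06-2X/def2-TZVP//B3LYP-D3(BJ)/def2-SVP gives a barrier, counted from the reactant at its lowest located minimum, that is 3.4 kcal/mol higher, in electronic energy in the gas phase. Then, with B3LYP-D3(BJ)/def2-SVP as the reference, ωB97X-D/def2-SVP//B3LYP-D3(BJ)/def2-SVP gives a barrier, counted from the reactant at its lowest located minimum, that is 3.3 kcal/mol higher, in electronic energy in the gas phase.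

B: And with a continuum medium around the molecule?

A: For the first medium, going from the gas phase to a conductor-like polarizable continuum model of acetonitrile at B3LYP-D3(BJ)/def2-SVP, in electronic energy, moves the barrier, counted from the reactant at its lowest located minimum, by 0.9 kcal/mol: the two values count as about the same. With the second model, going from the gas phase to the SMD (solvation model based on density) continuum model of acetonitrile at B3LYP-D3(BJ)/def2-SVP, in electronic energy, lowers the barrier, counted from the reactant at its lowest located minimum, by 2.1 kcal/mol. Turning to the third, going from the gas phase to a conductor-like polarizable continuum model of toluene at B3LYP-D3(BJ)/def2-SVP, in electronic energy, moves the barrier, counted from the reactant at its lowest located minimum, by 0.5 kcal/mol: the two values count as about the same. Finally, going from the gas phase to the SMD (solvation model based on density) continuum model of toluene at B3LYP-D3(BJ)/def2-SVP, in electronic energy, lowers the barrier, counted from the reactant at its lowest located minimum, by 1.5 kcal/mol.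

B: Where does the step lead?

A: The path ends at a -1.8 kcal/mol reaction energy in electronic energy between the minima at the two ends of the path at ωB97M-V/def2-TZVP//B3LYP-D3(BJ)/def2-SVP in the gas phase. Beside it stands a -3.4 kcal/mol reaction energy in electronic energy between the minima at the two ends of the path at B3LYP-D3(BJ)/def2-SVP in the gas phase. The calculation also has a -2.5 kcal/mol reaction energy in electronic energy between the reactant and the product, each at its lowest located minimum at ωB97M-V/def2-TZVP//B3LYP-D3(BJ)/def2-SVP in the gas phase. The blind forecast of -7.0 kcal/mol for the reaction energy in electronic energy between the reactant and the product, each at its lowest located minimum at ωB97M-V/def2-TZVP//B3LYP-D3(BJ)/def2-SVP in the gas phase turned out 4.5 kcal/mol too low.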